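In `O=C(c1ccco1)[CH:4]=[CH2:5].C[C:1](=[O:6])[O:10][OH:7]>>O=C(c1ccco1)[C@H:4]1[CH2:5][O:7]1.C[C:1]([OH:6])=[O:10]` the bonds to make are C5-O7, C4-O7 and H7-O6, and the bonds to break are O7-H7 and O7-O10. As drawn, from left to right, this step is an epoxidation of an alkene by a peracid (the Prilezhaev reaction).

The alkene, `[CH2:5]=[CH:4]C(=O)c1ccco1`, is a ketone. Its carbonyl carbon carries a vinyl group and a furan ring, five-membered with one ring oxygen, attached through the ring carbon next to that oxygen. The vinyl group holds the two alkene carbons. C4 is the inner one, bonded to the carbonyl carbon and bearing one hydrogen; C5 is the methylene end, bearing two hydrogens. The furan ring and the ketone carbonyl carry no labels and stand unchanged on both sides of the arrow.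

The peracid, `C[C:1](=[O:6])[O:10][OH:7]`, is peracetic acid. C1 carries a methyl group, the carbonyl oxygen O6 and the peroxide oxygen O10. O10 is bonded to O7, and O7 bears H7.

O7 is the atom handed over: it parts from O10 and bonds to both alkene carbons, while H7 passes from O7 to O6. C5-C4 drops to a single bond. On the acid side, O10-C1 rises to a double bond and C1-O6 drops to a single bond. New in `O=C(c1ccco1)[C@H:4]1[CH2:5][O:7]1` is the three-membered ring of C4, C5 and O7, with C4 drawn in a defined configuration. The other product, `C[C:1](=[O:10])[OH:6]`, is acetic acid, with O10 now the carbonyl oxygen and O6 the hydroxyl oxygen bearing H7. In the transition state of this step, the ketone carbonyl is s-cis to the reacting C5-C4 double bond.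

Gas phase, electronic energies, barriers from the separated molecules; the geometries come from B3LYP-D3(BJ)/def2-SVP. This step's barrier is 15.3 kcal/mol at B3LYP-D3(BJ)/def2-SVP and 16.9 kcal/mol at B3LYP-D3(BJ)/def2-TZVP: it moves by +1.6 kcal/mol. The 149 steps of its class computed alike show +1.9 kcal/mol in the median for that change, eight of ten between +0.8 kcal/mol and +3.1 kcal/mol: this step lies inside that span. Add the class's median to a barrier at B3LYP-D3(BJ)/def2-SVP: in eight of ten or more of these steps the sum lay within 1.2 kcal/mol of the barrier at B3LYP-D3(BJ)/def2-TZVP; on a next step of the class allow for as much. This step's own sum, 17.2 kcal/mol, misses its barrier at B3LYP-D3(BJ)/def2-TZVP by 0.3 kcal/mol: within the allowance.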